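What happens to the bonds in `COC[C:2]1=[CH:4][CH2:6][S:3](=O)(=O)[CH2:9][CH:1]=[CH:5]1>>COC/[C:2]([CH:4]=[CH2:6])=[CH:5]/[CH:1]=[CH2:9].O=[S:3]=O`, and how high is the barrier of this step?

C6-S3 and C9-S3 have to break, and no pair of unbonded atoms has to be joined. As drawn, from left to right, this step is a cheletropic loss of sulfur dioxide from a 2,7-dihydrothiepine 1,1-dioxide to a hexa-1,3,5-triene whose middle double bond is cis along the chain.

The reactant is a seven-membered ring in which S3 carries two oxygens and stands between the methylene carbons C6 and C9. Going round from C6, the ring passes through C4, C2, C5 and C1 to C9, with double bonds at C4-C2 and C5-C1. C2 is the one ring carbon with a substituent, a methoxymethyl group, and C4, C5 and C1 each bear one hydrogen. In the product, C6-C4, C2-C5 and C1-C9 each rise to a double bond, and C4-C2 and C5-C1 each drop to a single bond. C6 and C9 are now the methylene ends of an open chain, each with two hydrogens and a double bond to carbon. S3 departs with its two oxygens as sulfur dioxide, a molecule of its own.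

Gas phase, electronic energies, barriers from the reactant at its lowest located minimum; the geometries come from B3LYP-D3(BJ)/def2-SVP. The barrier of this step: 19.2 kcal/mol at B3LYP/def2-SVP; 21.2 kcal/mol at B3LYP-D3(BJ)/def2-SVP; the move, +2.0 kcal/mol. The class's own record, 109 steps computed alike: a median move of +1.6 kcal/mol, eight of ten from +0.8 kcal/mol to +1.8 kcal/mol: this step lies over the upper end of that span. The barrier at B3LYP-D3(BJ)/def2-SVP of a next step computed alike is estimated by its barrier at B3LYP/def2-SVP with the class's median added, give or take 0.8 kcal/mol: eight of ten or more of the counted steps lay inside. If nothing is added, this step's barrier at B3LYP/def2-SVP is 2.0 kcal/mol off the one at B3LYP-D3(BJ)/def2-SVP; adding the median gives 20.8 kcal/mol and leaves 0.4 kcal/mol: within the allowance; that allowance is the span's longer side from the median: a step can lie beyond the end nearer the median and within the allowance. This step belongs to the 109 steps counted. B3LYP-D3(BJ)/def2-SVP puts this step's barrier too low: on the same geometries ωB97M-V/def2-TZVP gives 38.2 kcal/mol.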